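`O=[C:4]1[CH2:5][C:7](c2ccco2)=[CH:3][CH2:8][O:9]1`

A: The furan ring sits on C7, which carries the ring double bond to C3, and the carbonyl carbon C4 is bonded to the methylene C5 on one side and to the ring oxygen O9 on the other. The reaction as drawn is `O=[C:4]1[CH2:5][C:7](c2ccco2)=[CH:3][CH2:8][O:9]1>>O=[C:4]=[O:9].c1coc([C:7](=[CH2:5])[CH:3]=[CH2:8])c1`.

B: How is the reactant built, atom by atom?

A: The reactant `O=[C:4]1[CH2:5][C:7](c2ccco2)=[CH:3][CH2:8][O:9]1` is a six-membered lactone with a single oxygen in the ring. Walking round from the carbonyl carbon gives C4, C5, C7, C3, C8, O9 and back to C4. C5 stands between the carbonyl carbon and C7, C8 is a second methylene carbon bonded to O9, and C3 bears one hydrogen.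

B: And the right side of the arrow?

A: Two molecules: carbon dioxide `O=C=O` and the diene `[CH2:8]=[CH:3][C:7](=[CH2:5])c1ccco1`. The furan ring stays on C7, C5 ends as a terminal methylene on C7, and C8 ends as a terminal methylene on C3.

B: Which bonds have to go?

A: C5-C4 breaks and C8-O9 breaks, so two ring bonds are lost and the ring opens.

B: What becomes of the remaining ring bonds?

A: C5-C7 rises to a double bond, C3-C8 rises to a double bond, and O9-C4 rises to a double bond. C7-C3 drops to a single bond. C4 leaves with O9 and the carbonyl oxygen as the carbon dioxide.

B: So the diene has its two double bonds on either side of C7-C3, and the furan ring is a bystander?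

A: Yes, none of the furan ring's bonds changes as drawn, and it stays a substituent on C7.

B: What does the step cost?

A: Each number in a solvent rests on single points at the gas-phase geometries, in electronic energy at B3LYP-D3(BJ)/def2-SVP, and is set against the gas phase; the barrier is counted from the minimum at the reactant end of the path; up to 0.5 kcal/mol counts as about the same. For this ring opening the calculation gives a barrier of 35.7 kcal/mol in the gas phase.

B: In acetonitrile the conductor-like model lowers the barrier by 4.9 kcal/mol and SMD lowers it by 3.7 kcal/mol.

A: In toluene the conductor-like model lowers the barrier by 2.5 kcal/mol and SMD lowers it by 1.5 kcal/mol.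

B: Of the two solvents in the conductor-like model, acetonitrile gives the lower barrier, by 2.4 kcal/mol.

A: The charges are IAO charges.

B: The labelled atoms are the ring atoms as drawn, C4, C5, C7, C3, C8 and O9, and at them C5-C4 and C8-O9 break, C5-C7, C3-C8 and O9-C4 rise to double bonds, and C7-C3 drops to a single bond.

A: Signs aside, the labelled atoms bear 0.29 e more charge at the transition state than at the reactant end of the path. In every 100 steps computed alike whose labelled atoms bear over 0.10 e more charge, signs aside, at the transition state, acetonitrile in the conductor-like model lowers the barrier in 64, raises it in 16 and leaves it about the same in 20: this step belongs to the 64 with the lower barrier; in SMD acetonitrile lowers this step's barrier.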